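`COC(OC)[C@@:3]1(C)[CH2:4][O:5][C:2]1=O>>COC(OC)[C:3](C)=[CH2:4].O=[C:2]=[O:5]`

`C[C@@:3]1(C(F)(F)F)[CH2:4][O:5][C:2]1=O>>C[C:3](C(F)(F)F)=[CH2:4].O=[C:2]=[O:5]`

The two reactions shown share their class: either one, taken from left to right as drawn, is a loss of carbon dioxide from a beta-lactone ([2+2] cycloreversion to an alkene).

The single change between the two structures: the dimethoxymethyl member carries a dimethoxymethyl group on C3 where the trifluoromethyl member carries a trifluoromethyl group. Left-hand side, both members: one molecule, a four-membered lactone. Ring atoms in order: the carbonyl carbon C2, then C3, then the methylene carbon C4, then the ring oxygen O5, which is bonded back to C2. Right-hand side, both members: two molecules. One is carbon dioxide, holding C2, O5 and the carbonyl oxygen of the lactone. The other is an alkene holding C3 and C4. Two bonds break, C3-C2 and C4-O5, so the ring is gone. No atom pair is newly joined. C3-C4 rises to a double bond, and O5-C2 rises to a double bond. Now the changed group: it sits directly on C3, an atom whose bonds change, on both sides of the arrow. On the left, C3 is a ring carbon bonded to C2 and C4. On the right, C3 is an alkene carbon double-bonded to C4. The alkene carries the changed group, and carbon dioxide is the same molecule for both members.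

For both members the reaction energy is taken between the separate, relaxed molecules of the two sides, right-hand side less left-hand side; the level B3LYP-D3(BJ)/def2-SVP and electronic energy are common to the four reaction energies; lower means further towards the negative; at 1.0 kcal/mol or less apart, two reaction energies are too close to call; the four numbers rest on the structures optimised in the gas phase.

The reaction energies in the gas phase are -9.6 kcal/mol (the dimethoxymethyl member) and -12.4 kcal/mol (the trifluoromethyl member); the difference comes to 2.8 kcal/mol, and the lower value belongs to the trifluoromethyl member.

In a conductor-like polarizable continuum model of toluene, -8.4 kcal/mol is computed as the reaction energy of the dimethoxymethyl member, -11.1 kcal/mol as that of the trifluoromethyl member: the trifluoromethyl member is lower in reaction energy by 2.7 kcal/mol.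

The trifluoromethyl member's reaction energy less the dimethoxymethyl member's equals the energy of an exchange on paper, in which the trifluoromethyl member's reaction runs forwards and the dimethoxymethyl member's backwards.

Putting the conductor-like model of toluene in place of the gas phase shifts the dimethoxymethyl member's reaction energy by +1.2 kcal/mol and the trifluoromethyl member's by +1.3 kcal/mol; with its sign, the difference is -2.8 kcal/mol before and -2.7 kcal/mol after the change, 0.1 kcal/mol apart.

The count for this class covers 196 pairs built from 106 reactions: signs aside, the median is 1.4 kcal/mol for a reaction energy's shift and 0.3 kcal/mol for a difference's change, and 0.5 kcal/mol bounds the change in eight pairs out of ten; 140 pairs can be ranked in the gas phase, and in the conductor-like model of toluene the ranking is unchanged in 133, reversed in none and lost, as too close, in 7; this pair was itself counted.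

If the pair is a new one of this class, estimate the difference in the conductor-like model of toluene by the one in the gas phase; eight times out of ten the two lie within 0.5 kcal/mol; the ranking is kept in 133 of 140 ranked pairs; single reaction energies are shifted at least twice as much, 1.4 kcal/mol against 0.3 kcal/mol in the median; the 0.5 kcal/mol reflects how the differences scatter, not how accurate the continuum model is.

In this pair the difference changes by 0.1 kcal/mol, within the rule's 0.5 kcal/mol; and the trifluoromethyl member keeps the lower reaction energy from the gas phase to the conductor-like model of toluene.

How often such an estimate holds was counted on some computed cases of the class; for further cases it may hold less often.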